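Notes to self, this one is compact: `C[C@H](c1ccc(F)cc1)[CH:8]=[O+:4][BH-:7](C)C>>C[C@H](c1ccc(F)cc1)[CH2:8][O:4][B:7](C)C`. Start at boron. B7 carries two methyl groups and the hydrogen H7, and its fourth bond goes to O4. B7 has a formal minus charge and O4 a formal plus. O4 is double-bonded to C8, which bears one hydrogen of its own and a saturated carbon. That neighbouring carbon is a stereocentre, with a methyl group, a hydrogen and a phenyl ring that has fluorine para to the attachment point. As a molecule, the reactant is the adduct of dimethylborane and an aldehyde, joined from the carbonyl oxygen to boron. Along the bonds the chain runs H7, B7, O4, C8, so the hydrogen moves between two atoms that are linked through O4. In this step H7 goes from boron to carbon: the B7-H7 bond breaks, the H7-C8 bond forms, and C8-O4 drops to a single bond. In the product C8 is a methylene group holding the former H7, O4 is neutral with single bonds to C8 and B7, and B7 is neutral with three bonds.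

We have computed 31 reactions of this reaction's class ourselves and counted them into a card (a summary in numbers, counted over reactions of one class); as drawn, each of them is a hydride shift from boron to carbon in the Lewis adduct of a borane and a carbonyl compound; without exception they start from the adduct of an aldehyde whose formyl group stands on an aromatic ring, a propanal or 2-methylpropanal with an aromatic ring at position 2, or a ketone with an aromatic ring and a saturated carbon on its carbonyl carbon, and borane or dimethylborane, and have their barrier counted from that adduct, not from the free reactants; they have 13 to 18 non-hydrogen atoms in all. Measured from the minimum at the reactant end of the path, every barrier here is an electronic energy at ωB97M-V/def2-TZVP//B3LYP-D3(BJ)/def2-SVP in the gas phase. On the card the middle eight tenths of the barriers run from 10.1 kcal/mol to 13.5 kcal/mol, around a median of 13.2 kcal/mol. The card checks itself: one member is left out and estimated by the median of the rest, and so each in turn; the mean miss is 1.3 kcal/mol, and 71% of the members are met within two kcal/mol. For this reaction the estimate, the median of the other members, is 13.2 kcal/mol. This reaction's own calculation finds a barrier of 10.6 kcal/mol. The range of eight in ten of the card's barriers has this one inside it. The estimate came out 2.6 kcal/mol too high, a miss larger than the card's mean error of 1.3 kcal/mol. At the saddle point, for H7-C8 eight of ten of the card's reactions have 1.93 Å to 2.16 Å, the card estimates 2.07 Å, and the calculation gives 1.92 Å; for B7-H7 eight of ten of the card's reactions have 1.24 Å to 1.26 Å, the card estimates 1.24 Å, and the calculation gives 1.25 Å.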